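`C[C:2](C)=[CH2:8].N[NH:3][CH3:6]`

The alkene in this case carries two methyl groups on C2, and its other doubly bonded carbon, C8, is a methylene end with hydrogens alone. In the other reactant, N3 bears H3, an amino group and the methyl carbon C6, and H6 is one of the three hydrogens on C6. The step as drawn is `C[C:2](C)=[CH2:8].N[NH:3][CH3:6]>>C[CH:2](C)[CH3:8].N[N:3]=[CH2:6]`. Read across the arrow, H3 passes from N3 to C8, and H6 passes from C6 to C2. C2-H6 and C8-H3 form; H6-C6 and H3-N3 break. C6-N3 rises to a double bond, and C2-C8 drops to a single bond. At the transition state the reacting atoms form a ring of six atoms: N3, H3, C8, C2, H6 and C6. For the discussion of these bonds, bond orders are Wiberg bond orders in the IAO basis.

From these structures alone one would expect a single cyclic transfer of both hydrogens, with no charge-separated intermediate needed. The forecaster pictured one saddle and one continuous descent from it, with no pause at a hidden intermediate.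

The two hydrogens were expected to behave differently. The forecaster reasoned that the bond from N3 to H3 would be comparatively weak and polarised, and that H3 would go to the unsubstituted end at C8. The bond from C6 to H6 should be strong and unpolarised, and H6 would have to reach C2, the carbon with two methyl groups. The forecaster concluded that C8-H3 would change before C2-H6.

The forecaster judged that the cost of the step would lie mainly in breaking the bond from C6 to H6, since the hydrogen donor would gain only a nitrogen-carbon double bond in return. It reasoned that this cost would set the barrier. The forecaster argued that saturating the alkene would about pay for taking the two hydrogens from the other reactant. A transition state near the middle of the path would then be expected.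

Three matters can now be put to the calculation: the height of the path, the position of its saddle point, and the sequence of the bond changes. Energies are given in electronic energy at B3LYP-D3(BJ)/def2-SVP in the gas phase, unless something else is named, and a barrier is counted from the complex of the two partners.

How high does the path go? The climb comes out as a barrier of 38.4 kcal/mol in electronic energy above the complex of the two partners at B3LYP-D3(BJ)/def2-SVP in the gas phase, beside a barrier of 48.6 kcal/mol in electronic energy above the complex of the two partners at ωB97M-V/def2-TZVP//B3LYP-D3(BJ)/def2-SVP in the gas phase. The blind forecast of 42.0 kcal/mol for the barrier in electronic energy above the complex of the two partners at B3LYP-D3(BJ)/def2-SVP in the gas phase lies 3.6 kcal/mol over the calculated value.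

Where along the path does the saddle point stand? The transition state lies at 38% of the stretch of the path in which the bonds change. The blind forecast that the transition state would be central holds: judged by how far the bond changes have come, the transition state is central.

The two hydrogens can now be looked at separately. For the hydrogen H3, H3-N3 is half changed at 36% of the stretch of the path in which the bonds change, and C8-H3 is half changed at 37% of that stretch. For the hydrogen H6, H6-C6 is half changed at 45% of that stretch, and C2-H6 is half changed at 45% of that stretch. At the saddle point itself the calculation adds a comparison within the ring: at the transition state, C8-H3 is further along than C2-H6, and at the transition state, H3-N3 is further along than H6-C6. Turning to the sequence of the two forming bonds, the blind forecast that C8-H3 would change before C2-H6 along the path has the numbers leaning in its favour: they put C8-H3 ahead, though not by enough on every measure for a firm call. As for the course of the whole path, the forecast that the path would run in one stage holds: along the path the bonds change in one stage.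

Past the saddle point, the four bonds to the two moving hydrogens remain the ones to watch, each with its length and its bond order. 50% into the stretch of the path in which the bonds change, the electronic energy at B3LYP-D3(BJ)/def2-SVP in the gas phase stands at 30.7 kcal/mol above the complex of the two partners; C2-H6 is 1.31 Å long (bond order 0.60), C8-H3 is 1.15 Å long (0.76), H6-C6 is 1.46 Å long (0.33), H3-N3 is 1.57 Å long (0.19).

The same four bonds are worth reading once more near the close of the stretch. 97% into that stretch the energy stands at 3.0 kcal/mol; C2-H6 is 1.11 Å long (bond order 0.87), C8-H3 is 1.10 Å long (0.92), H6-C6 is 1.81 Å long (0.07), H3-N3 is 2.01 Å long (0.04). At 97% of that stretch the path is not yet at its end: the energy there lies 15.3 kcal/mol above the minimum at the product end of the path. The step has a reaction energy of -12.3 kcal/mol in electronic energy between the minima at the two ends of the path at B3LYP-D3(BJ)/def2-SVP in the gas phase. At this level and between these minima, the step runs further downhill than the near balance that the forecaster expected.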